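Study notes on one step. Starting at the reactant end, every bond still as drawn on the left of `FC(F)(F)[C:5]#[N+:3][O-:2].FC(F)[C:6](C1CC1)=[O:7]>>FC(F)[C@:6]1(C2CC2)[O:2][N:3]=[C:5](C(F)(F)F)[O:7]1`.

The first partner, `[O-:2][N+:3]#[C:5]C(F)(F)F`, has a trifluoromethyl group on C5, C5 triply bonded to N3, and N3 bonded to O2. N3 carries the formal plus charge and O2 the formal minus charge. The second partner, `[O:7]=[C:6](C(F)F)C1CC1`, has its carbonyl group at C6 and O7, with C6 double-bonded to O7. C6 also holds a difluoromethyl group and a cyclopropyl group. The cyclopropyl group is a ring of three carbons, and it appears unchanged on the right.

On the right stands `FC(F)[C@:6]1(C2CC2)[O:2][N:3]=[C:5](C(F)(F)F)[O:7]1`, a single molecule with a new five-membered ring. Walking round that ring: C6, O2, N3, C5, O7, and back to C6. Two bonds form: C5-O7 and O2-C6. O7-C6 drops to a single bond. C5-N3 is drawn triple on the left and double on the right. O2-N3 is drawn single on both sides. The formal charges on N3 and O2 are gone on the right. The trifluoromethyl group stays on C5, and the difluoromethyl and cyclopropyl groups stay on C6, which is a stereocentre as drawn.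

The step drawn here, read from left to right, is a 1,3-dipolar cycloaddition of a nitrile oxide to a carbonyl group.

Convention for every height on this path: unless something else is named, barriers are counted from the complex of the two partners and given in electronic energy, in the gas phase, at B3LYP-D3(BJ)/def2-SVP. For the bonds, by bond order is meant the Wiberg bond order in the IAO basis.

Where does the transition state lie? The transition state lies at 37% of the stretch of the path in which the bonds change. The atoms to watch there are C5, O7, O2 and C6: at 37% of the stretch of the path in which the bonds change, the electronic energy at B3LYP-D3(BJ)/def2-SVP in the gas phase is 18.5 kcal/mol above the complex of the two partners, with C5-O7 at 1.91 Å (bond order 0.34), O2-C6 at 2.24 Å (0.24).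

Is this transition state early or late? Early or late is judged here by the bond orders: on average the two forming bonds have come 29% of their way at the transition state (early under 40%, late over 60%), which makes it early; the place on the way, in per cent of the stretch, is a second measure.

How high is the barrier? The climb comes out as a barrier of 18.5 kcal/mol above the complex of the two partners, in electronic energy at B3LYP-D3(BJ)/def2-SVP in the gas phase. Beside it stands a barrier of 18.9 kcal/mol above the complex of the two partners, in electronic energy at ωB97M-V/def2-TZVP//B3LYP-D3(BJ)/def2-SVP in the gas phase.

The path runs in one stage.

Now C5-O7 and O2-C6 once more: at 99% of the stretch of the path in which the bonds change, the electronic energy at B3LYP-D3(BJ)/def2-SVP in the gas phase is 17.8 kcal/mol below the complex of the two partners, with C5-O7 at 1.38 Å (bond order 1.01), O2-C6 at 1.56 Å (0.84).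

From the point at 99% of that stretch the energy has 7.1 kcal/mol yet to fall to the minimum at the product end of the path. The calculation gives a reaction energy of -24.9 kcal/mol between the minima at the two ends of the path, in electronic energy at B3LYP-D3(BJ)/def2-SVP in the gas phase. On the same geometries the more reliable ωB97M-V/def2-TZVP gives this step a reaction energy of -35.0 kcal/mol.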